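How high is the barrier of the step `CO[C:7](=[O:1])[CH-:9][N+:3]#[C:2]c1cccnc1>>CO[c:7]1[o:1][c:2](-c2cccnc2)[n:3][cH:9]1` at each level of theory, and what shift separates those levels?

C7 carries a methoxy group and a double bond to the carbonyl oxygen O1: this is the ester group. Its neighbour C9 bears one hydrogen and a formal negative charge. C9 is bonded to N3, which bears a formal positive charge, and N3 is triply bonded to C2. On C2 sits a pyridine ring. The atoms O1, C7, C9, N3 and C2 form an open chain, with O1 and C2 at its two ends. The one bond that forms is C2-O1. The product as drawn holds a new five-membered ring beside the pyridine ring. The step drawn here, read from left to right, is a ring closure of a C-acyl nitrile ylide to an oxazole. In the same step, C9-C7 rises to a double bond, C2-N3 drops to a double bond and C7-O1 drops to a single bond, while the methoxy group stays on C7 and the pyridine ring stays on C2.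

The saddle point and the minima on both sides were optimised at B3LYP-D3(BJ)/def2-SVP. The other two levels are single points on those structures. How high does the saddle point stand above the reactant at each level? What reaction energy comes with each? And what shift does each level show against the level of the geometry?

What follows is electronic energy at B3LYP-D3(BJ)/def2-SVP in the gas phase, with each barrier counted from the reactant at its lowest located minimum, wherever nothing else is named. For the level of the geometry, the ring closure has a barrier of 6.0 kcal/mol in electronic energy above the reactant at its lowest located minimum at B3LYP-D3(BJ)/def2-SVP in the gas phase. The step as a whole comes with a -24.4 kcal/mol reaction energy in electronic energy between the reactant and the product, each at its lowest located minimum at B3LYP-D3(BJ)/def2-SVP in the gas phase.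

Changing the basis set comes next, and the ring closure now has a barrier of 5.5 kcal/mol in electronic energy above the reactant at its lowest located minimum at B3LYP-D3(BJ)/6-31G(d)//B3LYP-D3(BJ)/def2-SVP in the gas phase. For the step as a whole, the calculation finds a -25.4 kcal/mol reaction energy in electronic energy between the reactant and the product, each at its lowest located minimum at B3LYP-D3(BJ)/6-31G(d)//B3LYP-D3(BJ)/def2-SVP in the gas phase. With B3LYP-D3(BJ)/def2-SVP as the reference, B3LYP-D3(BJ)/6-31G(d)//B3LYP-D3(BJ)/def2-SVP moves the barrier, counted from the reactant at its lowest located minimum, by no more than 0.5 kcal/mol, in electronic energy in the gas phase: the two values count as about the same.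

The last level changes the functional on the original basis set, and here the ring closure has a barrier of 5.6 kcal/mol in electronic energy above the reactant at its lowest located minimum at PBE0-D3(BJ)/def2-SVP//B3LYP-D3(BJ)/def2-SVP in the gas phase. The step as a whole then comes with a -30.2 kcal/mol reaction energy in electronic energy between the reactant and the product, each at its lowest located minimum at PBE0-D3(BJ)/def2-SVP//B3LYP-D3(BJ)/def2-SVP in the gas phase. With B3LYP-D3(BJ)/def2-SVP as the reference, PBE0-D3(BJ)/def2-SVP//B3LYP-D3(BJ)/def2-SVP moves the barrier, counted from the reactant at its lowest located minimum, by no more than 0.4 kcal/mol, in electronic energy in the gas phase: the two values count as about the same.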